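The step as drawn: `Cc1ccc(-c2cn([C@@H]3CCC[C:2]3=[O:7])nn2)cc1.[IrH+:1]1<-2<-3<-4<-5(<-[c]6(C)[c]5(C)[c]2([c]4([c-]63C)C)C)<-[NH2:5]CC[N:3]1S(=O)(=O)C>>Cc1ccc(-c2cn([C@@H]3CCC[C@@H:2]3[OH:7])nn2)cc1.[Ir+:1]<-1<-2<-3<-45(<-[c-]6([c]4([c]3([c]2(C)[c]61C)C)C)C)[N:3](CC[NH:5]5)S(C)(=O)=O`

I start at the methyl group at the tail of the ketone partner and walk along. That methyl sits on a benzene ring, the benzene ring carries a triazole ring through a triazole carbon, and a triazole nitrogen holds a cyclopentanone at the ring carbon next to C2. C2 is the carbonyl carbon and O7 is its oxygen. Past O7 the drawing jumps to the second molecule, where Ir1 carries H1 as a hydride and N5 carries H5 as its proton.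

The energies and geometries rest on the neural network potential OrbMol v2. In the starting complex Ir1 bears pentamethylcyclopentadienyl and a mesylated ethylenediamine. Arrows in the drawing mark ligand atoms that lend electrons to the metal, and neighbouring carbons with arrows are held side-on as one unit. The charges drawn on the metal and on its ring cancel, and the complex is neutral. At the start and at the end the two molecules form one complex.

On the far side of the drawing the ring at C2 is a cyclopentanol, and N5 keeps one hydrogen. The step is a transfer of two hydrogens, one from iridium and one from nitrogen, to a carbonyl group. In the drawing C2-H1 and O7-H5 form, and Ir1-H1 and N5-H5 break.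

Now the questions the drawing leaves open. How far does H1 travel from Ir1 on the way to the top, and how far has H5 moved off N5? What happens to the C2-O7 bond? Does the metal keep the same hold on N5 and N3 along the way? How steep is the climb, and does the finish lie above or below the start?

Take the hydrogens first. Ir1-H1 moves from 1.60 Å at the outset to 1.87 Å at the top, and at the outset N5-H5 is 1.02 Å, at the top 1.18 Å. At the saddle point the hydride lies nearer to carbon than to the metal but still bridges both, and the proton is on the move. The angle Ir1-H1-C2 measures 147° at the top, and the angle N5-H5-O7 measures 163° at the top. The saddle-point length of O7-H5 is left out, as the method fixes it less well.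

On to the end of the step. C2-H1 passes from 1.21 Å at the top to 1.09 Å at the finish, and O7-H5 is 0.98 Å at the finish. The carbonyl travels along with them: O7-C2 is 1.21 Å at the outset, 1.32 Å at the top and 1.41 Å at the finish. The chelate ring tells its own part. At the top Ir1-N5 is 2.09 Å; it is 2.14 Å at the outset and 1.98 Å at the finish. At the outset Ir1-N3 is 2.13 Å, at the top 2.10 Å, at the finish 2.01 Å.

Now the energies. OrbMol v2 aims to copy ωB97M-V/def2-TZVPD; a small network trained at this level on similar steps corrected the electronic energies. Zero-point energy is not part of the electronic energies, and a hydrogen moves in this step. The zero is the starting form, with gas-phase electronic energy. The step takes a climb of 18.2 kcal/mol to the saddle point. The barrier starts from one arrangement and conformer of the partners, and a lower one may exist. The second minimum sits 3.1 kcal/mol above the first, leaving a barrier that comes to 15.1 kcal/mol for the way back.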